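`CC1(O)[C:2](=[O:3])O[CH2:7][C:5]1(O)[OH:1]`

Six atoms make up the ring in which the bonds change at the saddle point: O1, H1, O3, C2, C7 and C5. The starting material is `CC1(O)[C:2](=[O:3])O[CH2:7][C:5]1(O)[OH:1]`, a five-membered lactone that carries a methyl group and a hydroxyl group on one carbon and two hydroxyl groups on the neighbouring carbon, C5. The product is `CC(O)([C:2]1([OH:3])O[CH2:7]1)[C:5](O)=[O:1]`, an open chain with a carboxylic acid at one end and a three-membered ring of two carbons and one oxygen at the other.

Reading the two structures side by side gives the list of changes. O1-H1 breaks and O3-H1 forms, so the hydrogen passes from a hydroxyl oxygen on C5 to the carbonyl oxygen of the lactone. C5-C7 breaks and C7-C2 forms, so the methylene carbon leaves C5 and attaches to the old carbonyl carbon, next to the ring oxygen that it already holds. C5-O1 rises to a double bond, which makes the acid group. C2-O3 drops to a single bond, which leaves a hydroxyl group on C2.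

The saddle point and the minima on both sides of it were optimised at B3LYP-D3(BJ)/def2-SVP; the other levels are single points on those geometries. How high is the barrier for moving a carbon and a hydrogen in the same step? How does the number differ between these levels? A word on bookkeeping comes before the energies: barriers are counted from the minimum at the reactant end of the path; unless something else is named they are given in electronic energy, in the gas phase, at B3LYP-D3(BJ)/def2-SVP.

For this rearrangement, the barrier in electronic energy above the minimum at the reactant end of the path in the gas phase, always with the saddle point and the minima on both sides as optimised at B3LYP-D3(BJ)/def2-SVP, comes to 72.3 kcal/mol at B3LYP-D3(BJ)/def2-SVP, 74.1 kcal/mol at M06-2X/def2-TZVP and 76.0 kcal/mol at ωB97M-V/def2-TZVP.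

The energy of the step as a whole is a separate matter. The geometry's own level yields an 18.3 kcal/mol reaction energy in electronic energy between the minima at the two ends of the path at B3LYP-D3(BJ)/def2-SVP in the gas phase. Next comes a 16.6 kcal/mol reaction energy in electronic energy between the minima at the two ends of the path at M06-2X/def2-TZVP//B3LYP-D3(BJ)/def2-SVP in the gas phase. The third value is an 18.5 kcal/mol reaction energy in electronic energy between the minima at the two ends of the path at ωB97M-V/def2-TZVP//B3LYP-D3(BJ)/def2-SVP in the gas phase.

Now the shifts in the barrier, in the same order of levels. Set against B3LYP-D3(BJ)/def2-SVP, M06-2X/def2-TZVP//B3LYP-D3(BJ)/def2-SVP raises the barrier, counted from the minimum at the reactant end of the path, by 1.8 kcal/mol, both in electronic energy in the gas phase. Set against B3LYP-D3(BJ)/def2-SVP, ωB97M-V/def2-TZVP//B3LYP-D3(BJ)/def2-SVP raises the barrier, counted from the minimum at the reactant end of the path, by 3.7 kcal/mol, both in electronic energy in the gas phase.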